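Exam question: which bonds change in `Fc1ccc([C:7]([CH2:1][O:9][CH:4]=[CH2:6])=[CH2:2])cc1>>Fc1ccc([C:7](=[CH2:1])[CH2:2][CH2:6][CH:4]=[O:9])cc1`, what shape do the reacting atoms take at the saddle point, and how high is the barrier of this step?

C6-C2 has to be made and O9-C1 has to be broken. Those two are the only bonds that appear or vanish as drawn; the other changes are changes of bond order. C4-O9 rises to a double bond and C1-C7 rises to a double bond. C6-C4 drops to a single bond and C7-C2 drops to a single bond.

To see how this comes about, read the reactant along its chain. C6 is a terminal methylene carbon, doubly bonded to C4. C4 carries one hydrogen and is bonded to O9, so these two carbons make up a vinyl group on oxygen. O9 is bonded on its other side to C1, a methylene carbon, and C1 is bonded to C7. C7 bears the para-fluorophenyl ring and is doubly bonded to C2, another terminal methylene carbon. The reactant is thus an allyl vinyl ether, and the step is a Claisen rearrangement. The atoms C6, C4, O9, C1, C7 and C2 form an open chain, with a double bond at each end and O9-C1 in the middle. The two ends of that chain, C6 and C2, are the carbons that become bonded. At the transition state these reacting atoms form a ring of six atoms, in a boat shape.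

The product is again an open chain, now running O9, C4, C6, C2, C7, C1. C4 is an aldehyde carbon, doubly bonded to O9. C6 and C2 are neighbouring methylene carbons. No hydrogen changes its carbon, and no bond of the fluorinated ring changes. C7 still bears that ring, and C1 is now its terminal methylene carbon.

Each number in a solvent rests on single points at the gas-phase geometries, in electronic energy at B3LYP-D3(BJ)/def2-SVP, and is set against the gas phase; the barrier is counted from the minimum at the reactant end of the path; up to 0.5 kcal/mol counts as about the same. The calculation gives the rearrangement a barrier of 31.0 kcal/mol in the gas phase. With the conductor-like model, acetonitrile lowers the barrier by 1.4 kcal/mol; toluene lowers it by 0.7 kcal/mol. With SMD, acetonitrile lowers the barrier by 1.6 kcal/mol; toluene lowers it by 1.2 kcal/mol. For each solvent the two continuum models, the conductor-like one and SMD, give barriers within 0.5 kcal/mol of each other. The charges are IAO charges. The labelled atoms are the six of the chain as drawn, C1, C2, C4, C6, C7 and O9: C6-C2 forms, O9-C1 breaks, C4-O9 and C1-C7 rise to double bonds, and C6-C4 and C7-C2 drop to single bonds. Signs aside, the labelled atoms bear 0.11 e more charge at the transition state than at the reactant end of the path. Take 100 steps computed alike whose labelled atoms bear over 0.10 e more charge, signs aside, at the transition state: acetonitrile in the conductor-like model lowers the barrier in 64 of them, leaves it about the same in 20 and raises it in 16; this step is among the 64 with the lower barrier; in SMD acetonitrile lowers this step's barrier.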